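`CN(C)[C:7]([O:5][C@@H:3](CC#N)[CH:1]=[CH2:6])=[CH2:2]`

On C7 of the reactant in `CN(C)[C:7]([O:5][C@@H:3](CC#N)[CH:1]=[CH2:6])=[CH2:2]>>CN(C)[C:7](=[O:5])[CH2:2][CH2:6]/[CH:1]=[CH:3]/CC#N` sits a dimethylamino group, and the same carbon is joined to O5 and, by a double bond, to the methylene end C2. O5 links C7 to C3, a stereogenic carbon that bears a hydrogen and a cyanomethyl group. Next to C3 stands C1, which bears a hydrogen and is joined by a double bond to the second methylene end, C6. The reactant is an open-chain ether with a cyano group on its side chain. The reacting atoms form a ring of six atoms, C2, C7, O5, C3, C1 and C6, and at the saddle point this ring is a boat. In one step, C2-C6 forms between the two methylene ends and O5-C3 breaks. In the same step, C7-O5 rises to a double bond, C2-C7 drops to a single bond, C3-C1 rises to a double bond and C1-C6 drops to a single bond. The product is an open-chain amide: C7 is now a carbonyl carbon, and the double bond on C3 is drawn in the (E) form.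

We have computed 42 reactions of this reaction's class ourselves and counted them into a card (the numbers of one class's reactions, counted together); as drawn, each of them is a Claisen-type [3,3]-sigmatropic rearrangement of an allyl vinyl or allyl aryl ether, sulfide or amine; these reactions all start from an allyl vinyl ether with a group on its oxygen-bearing allyl carbon and a methoxy or dimethylamino group on its oxygen-bearing vinyl carbon; the card takes, of each reaction, the path that passes through a boat-shaped saddle point and forms the new stereogenic double bond in the (E) form. Measured from the minimum at the reactant end of the path, every barrier here is an electronic energy at ωB97M-V/def2-TZVP//B3LYP-D3(BJ)/def2-SVP in the gas phase. Eight of ten barriers of the card lie between 18.3 kcal/mol and 24.9 kcal/mol; the median is 22.8 kcal/mol. Estimating each member by the median of all the others gives a mean absolute error of 2.0 kcal/mol, and 60% of the members come out within two kcal/mol. For this reaction, left out of the count, the card says 22.8 kcal/mol. The calculation on this reaction itself puts the barrier at 24.3 kcal/mol. Held against the range that eight in ten of the card's barriers fill, this barrier lies inside it. The estimate came out 1.5 kcal/mol too low, a miss smaller than the card's mean error of 2.0 kcal/mol. At the saddle point, in eight of ten of the card's reactions C2-C6 measures between 2.50 Å and 2.76 Å; the card's estimate is 2.61 Å, the calculated length 2.49 Å; in eight of ten of the card's reactions O5-C3 measures between 1.86 Å and 1.93 Å; the card's estimate is 1.88 Å, the calculated length 1.87 Å.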